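Two bonds have to be made in `O=C(C(F)(F)F)[C:1]#[N+:9][S-:2].CO[C@H](C)[CH:3]=[O:4]>>CO[C@H](C)[C@H:3]1[C:1](C(=O)C(F)(F)F)=[N:9][S:2][O:4]1`: C1-C3 and S2-O4. Nothing is drawn as broken outright. C3-O4 drops to a single bond. C1-N9, drawn triple on the left, stands double on the right.

Where do these atoms sit in the two starting molecules? C1 is the nitrile carbon, and it bears a carbonyl group with a trifluoromethyl group on it. N9 carries the formal plus charge and S2 the formal minus charge. C3 and O4 are the carbon and oxygen of the aldehyde group, and C3 is attached to the stereocentre with the methoxy and methyl groups. The ring of the product runs C3, C1, N9, S2, O4, which makes five atoms, and the trifluoroacetyl side stays outside it on C1.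

The step drawn here, read from left to right, is a 1,3-dipolar cycloaddition of a nitrile sulfide to a carbonyl group. This way round is computed here as a rival to the other one; whether partners of these two kinds take it in an experiment is not said here.

How high is the barrier over the separated molecules, what lies between the two sides, and how far do these numbers differ from level to level? The saddle point and the minima on both sides were optimised at B3LYP-D3(BJ)/def2-SVP, and that is the geometry's own level. For what comes, unless something else is named, an energy here is an electronic energy at B3LYP-D3(BJ)/def2-SVP in the gas phase, and a barrier is counted from the separated molecules.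

What does the step cost at the geometry's own level? The calculation gives a 5.7 kcal/mol barrier in electronic energy above the separated molecules at B3LYP-D3(BJ)/def2-SVP in the gas phase. And what separates the two sides? Here the step has a -25.2 kcal/mol reaction energy in electronic energy between the separate, relaxed molecules of the two sides at B3LYP-D3(BJ)/def2-SVP in the gas phase.

Every other level here is a single point on those same geometries. What happens if the functional stays and only the basis set changes? This single point gives a 6.0 kcal/mol barrier in electronic energy above the separated molecules at B3LYP-D3(BJ)/6-31G(d)//B3LYP-D3(BJ)/def2-SVP in the gas phase. For the two sides it has a -26.5 kcal/mol reaction energy in electronic energy between the separate, relaxed molecules of the two sides at B3LYP-D3(BJ)/6-31G(d)//B3LYP-D3(BJ)/def2-SVP in the gas phase. Set against B3LYP-D3(BJ)/def2-SVP, B3LYP-D3(BJ)/6-31G(d)//B3LYP-D3(BJ)/def2-SVP moves the barrier, counted from the separated molecules, by 0.3 kcal/mol, which counts as about the same, both in electronic energy in the gas phase.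

What if the basis set of the geometry stays and the dispersion term is left out? The saddle point then stands at a 15.9 kcal/mol barrier in electronic energy above the separated molecules at B3LYP/def2-SVP//B3LYP-D3(BJ)/def2-SVP in the gas phase. The two sides are separated by a -16.7 kcal/mol reaction energy in electronic energy between the separate, relaxed molecules of the two sides at B3LYP/def2-SVP//B3LYP-D3(BJ)/def2-SVP in the gas phase. Set against B3LYP-D3(BJ)/def2-SVP, B3LYP/def2-SVP//B3LYP-D3(BJ)/def2-SVP raises the barrier, counted from the separated molecules, by 10.2 kcal/mol, both in electronic energy in the gas phase.

One level remains, with another functional and another basis set. What does it give? The saddle point comes out at a 9.9 kcal/mol barrier in electronic energy above the separated molecules at M06-2X/6-311+G(d,p)//B3LYP-D3(BJ)/def2-SVP in the gas phase. Between the two sides stands a -29.3 kcal/mol reaction energy in electronic energy between the separate, relaxed molecules of the two sides at M06-2X/6-311+G(d,p)//B3LYP-D3(BJ)/def2-SVP in the gas phase. Set against B3LYP-D3(BJ)/def2-SVP, M06-2X/6-311+G(d,p)//B3LYP-D3(BJ)/def2-SVP raises the barrier, counted from the separated molecules, by 4.2 kcal/mol, both in electronic energy in the gas phase. Outside that comparison, ωB97M-V/def2-TZVP, which benchmarks usually find more accurate, gives this step a reaction energy of -37.8 kcal/mol on the same geometries. ωB97M-V/def2-TZVP also gives this step a barrier of 9.3 kcal/mol, though there it is not clearly the better level.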